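How high is the barrier for `FC(F)(F)c1cccc([CH2:1][OH:3])c1.C[C:4](CF)=[O:9]>>FC(F)(F)c1cccc([CH:1]=[O:3])c1.C[C@@H:4](CF)[OH:9]`, and how far does that number differ from one level of theory to another?

Start with the bonds. Two bonds form, H1-C4 and H3-O9, and two break, H1-C1 and O3-H3. H1 starts on C1, the carbon that bears the hydroxyl group and the aryl ring with its trifluoromethyl group. It ends on C4, the carbonyl carbon of the ketone, which carries a methyl group and a fluoromethyl group. H3 starts on O3 and ends on O9, the carbonyl oxygen. As drawn, C1-O3 rises to a double bond and C4-O9 drops to a single bond, so the alcohol ends as an aldehyde and the ketone as a secondary alcohol. As drawn, from left to right, this step is an uncatalysed transfer of two hydrogens from an alcohol to a carbonyl group.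

The saddle point and the minima on both sides were optimised at B3LYP-D3(BJ)/def2-SVP, and every other level is a single point on those geometries. How high does the saddle point lie? How far does that number differ from level to level? And what reaction energy does each level give?

The level is B3LYP-D3(BJ)/def2-SVP in the gas phase, the energies are given in electronic energy and a barrier is counted from the separated molecules, unless something else is named.

Take the shifts one name at a time, beginning on the basis set of the geometry's own level. From B3LYP-D3(BJ)/def2-SVP to B3LYP/def2-SVP//B3LYP-D3(BJ)/def2-SVP the barrier, counted from the separated molecules, rises by 6.3 kcal/mol; both barriers are in electronic energy in the gas phase. A second functional on that basis set comes next: from B3LYP-D3(BJ)/def2-SVP to PBE0-D3(BJ)/def2-SVP//B3LYP-D3(BJ)/def2-SVP the barrier, counted from the separated molecules, falls by 1.8 kcal/mol; both barriers are in electronic energy in the gas phase. With that second functional on a new basis set, from B3LYP-D3(BJ)/def2-SVP to PBE0-D3(BJ)/def2-TZVP//B3LYP-D3(BJ)/def2-SVP the barrier, counted from the separated molecules, rises by 2.4 kcal/mol; both barriers are in electronic energy in the gas phase. A third functional stands on that new basis set: from B3LYP-D3(BJ)/def2-SVP to ωB97M-V/def2-TZVP//B3LYP-D3(BJ)/def2-SVP the barrier, counted from the separated molecules, rises by 9.7 kcal/mol; both barriers are in electronic energy in the gas phase. A fourth functional comes with a basis set of its own: from B3LYP-D3(BJ)/def2-SVP to ωB97X-D/6-311+G(d,p)//B3LYP-D3(BJ)/def2-SVP the barrier, counted from the separated molecules, rises by 8.3 kcal/mol; both barriers are in electronic energy in the gas phase.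

Now for the barriers themselves, in the same order of levels. In the calculation, level after level on the same structures (the saddle point and the minima on both sides, from B3LYP-D3(BJ)/def2-SVP), the barrier in electronic energy above the separated molecules in the gas phase reads 17.2 kcal/mol at B3LYP-D3(BJ)/def2-SVP, 23.5 kcal/mol at B3LYP/def2-SVP, 15.4 kcal/mol at PBE0-D3(BJ)/def2-SVP, 19.6 kcal/mol at PBE0-D3(BJ)/def2-TZVP, 26.9 kcal/mol at ωB97M-V/def2-TZVP and 25.5 kcal/mol at ωB97X-D/6-311+G(d,p).

Now the reaction energies, again in that order. The geometry's own level gives a reaction energy of -2.7 kcal/mol between the separate, relaxed molecules of the two sides, in electronic energy at B3LYP-D3(BJ)/def2-SVP in the gas phase. The next single point gives a reaction energy of -2.7 kcal/mol between the separate, relaxed molecules of the two sides, in electronic energy at B3LYP/def2-SVP//B3LYP-D3(BJ)/def2-SVP in the gas phase. The two levels with the second functional come out with a reaction energy of -1.9 kcal/mol between the separate, relaxed molecules of the two sides, in electronic energy at PBE0-D3(BJ)/def2-SVP//B3LYP-D3(BJ)/def2-SVP in the gas phase and a reaction energy of -1.9 kcal/mol between the separate, relaxed molecules of the two sides, in electronic energy at PBE0-D3(BJ)/def2-TZVP//B3LYP-D3(BJ)/def2-SVP in the gas phase. The third functional gives a reaction energy of -1.8 kcal/mol between the separate, relaxed molecules of the two sides, in electronic energy at ωB97M-V/def2-TZVP//B3LYP-D3(BJ)/def2-SVP in the gas phase. The fourth gives a reaction energy of -1.7 kcal/mol between the separate, relaxed molecules of the two sides, in electronic energy at ωB97X-D/6-311+G(d,p)//B3LYP-D3(BJ)/def2-SVP in the gas phase.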